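`O=[C:8]1[CH2:3]/[C:5](=C/c2ccoc2)[O:4]1>>O=[C:8]=[O:4].C(c1ccoc1)=[C:5]=[CH2:3]`

`O=[C:8]1[CH2:3]/[C:5](=C/c2ncco2)[O:4]1>>O=[C:8]=[O:4].C(c1ncco1)=[C:5]=[CH2:3]`

Read from left to right, both reactions drawn here are of one class: each is a loss of carbon dioxide from a 4-alkylidene beta-lactone to an allene.

One group separates these two drawings: the 3-furyl member carries a furan ring on its alkene carbon, and the oxazol-2-yl member carries an oxazole ring there. The furan ring is attached through a carbon one atom removed from its ring oxygen; the oxazole ring is attached through the carbon between its ring oxygen and ring nitrogen. The rest of the two molecules is identical.

Each reactant is a beta-lactone, a four-membered ring of three carbons and one oxygen, with an exocyclic carbon-carbon double bond. Around the ring, C8 is the carbonyl carbon, C3 is a methylene, C5 bears the exocyclic double bond, and O4 links C5 back to C8. In both members, C3-C8 and O4-C5 break, C3-C5 rises to a double bond, and C8-O4 rises to a double bond. The changed ring hangs on the exocyclic alkene carbon, which is bonded to C5 and stands between that reacting atom and the ring. The products are carbon dioxide, built from C8, O4 and the carbonyl oxygen, and an allene, with C3 as its methylene end, C5 as its middle carbon, and the changed ring on its third carbon.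

Electronic energy and the level B3LYP-D3(BJ)/def2-SVP apply to every barrier here; which barrier is the lower is said only for gaps over 1.0 kcal/mol; both media use one set of geometries, optimised in the gas phase; either member's barrier starts from the reactant at its lowest located minimum.

The 3-furyl member comes to a barrier of 47.2 kcal/mol in the gas phase, the oxazol-2-yl member to one of 51.7 kcal/mol: the 3-furyl member has the lower barrier, by 4.5 kcal/mol.

For the 3-furyl member the barrier in a conductor-like polarizable continuum model of acetonitrile is 45.3 kcal/mol, for the oxazol-2-yl member it is 50.8 kcal/mol: the two lie 5.5 kcal/mol apart, and the 3-furyl member has the lower barrier.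

From the gas phase to the conductor-like model of acetonitrile the 3-furyl member's barrier moves by -1.9 kcal/mol and the oxazol-2-yl member's by -0.9 kcal/mol; the gap, the oxazol-2-yl member's barrier less the 3-furyl member's, goes from +4.5 kcal/mol to +5.5 kcal/mol: a move of 1.0 kcal/mol.

Among 48 counted pairs that 48 reactions of the class form, 2.4 kcal/mol is the median size of a barrier's move and 1.3 kcal/mol that of a gap's; eight of ten gaps move by 2.5 kcal/mol or less; of the 35 pairs whose gap is called in the gas phase, the order in the conductor-like model of acetonitrile is the same in 31, the reverse in 1 and too close to call in 3; the count takes in this pair too.

Should a further pair of this class come up, the gap in the conductor-like model of acetonitrile is usually found within 2.5 kcal/mol of the gap in the gas phase; the barriers themselves move somewhat further: 2.4 kcal/mol in the median against 1.3 kcal/mol, less than twice as far; the 2.5 kcal/mol comes from the spread of the gaps' moves and says nothing of the error of the continuum model.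

Worked on this pair: a move of 1.0 kcal/mol, within the allowance of 2.5 kcal/mol; the 3-furyl member has the lower barrier in the gas phase and in the conductor-like model of acetonitrile alike: the order holds.

How often such an estimate holds was counted on some computed cases of the class; for further cases it may hold less often.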